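Bonds to sort out in `O=C[C:1]1=[C:3](c2ccccc2)[CH2:2][C:7](=[O:6])[CH2:5]1>>O=C[C:1]([C:3](c1ccccc1)=[CH2:2])=[CH2:5].[C-:7]#[O+:6]`: C2-C7 and C5-C7 break, C2-C3 rises to a double bond, C1-C5 rises to a double bond, C7-O6 rises to a triple bond, and C3-C1 drops to a single bond. The step drawn here, read from left to right, is a cheletropic loss of carbon monoxide from a cyclic ketone to a diene.

Reading the left side properly, for later me: the reactant is a ring of five carbons, running C1, C3, C2, C7, C5 and back to C1. C7 is the ketone carbon, with O6 double-bonded to it, and its two ring neighbours are the methylene carbons C2 and C5. C1 and C3 are joined by the ring's one carbon-carbon double bond. C1 bears a formyl group outside the ring, and C5 is its other ring neighbour. C3 bears a phenyl group, and C2 is its other ring neighbour. Each methylene carbon therefore links a substituted alkene carbon to the ketone carbon.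

Now what leaves: C7 and O6 go off as carbon monoxide, drawn with a negative formal charge on C7 and a positive one on O6. The reactant and the diene carry no formal charges. No bond forms between atoms that were apart in the reactant, no hydrogen changes place, and no bond of the formyl group or the phenyl group changes. The ring is open in the diene, a chain of four carbons running C5, C1, C3, C2, with C2 and C5 as methylene ends. C1 still bears the formyl group and C3 the phenyl group.

Barriers from the reactant at its lowest located minimum, in electronic energy, in the gas phase, on geometries optimised at B3LYP-D3(BJ)/def2-SVP. Between B3LYP-D3(BJ)/def2-SVP and B3LYP-D3(BJ)/def2-TZVP this step's barrier moves by -3.6 kcal/mol: from 55.0 kcal/mol to 51.4 kcal/mol. Its class, 378 steps computed alike, has a median of -3.5 kcal/mol for that change, with eight of ten from -4.0 kcal/mol to -2.7 kcal/mol: this step lies inside that span. In eight of ten or more of these steps the class's median, added to the barrier at B3LYP-D3(BJ)/def2-SVP, gave the barrier at B3LYP-D3(BJ)/def2-TZVP to within 0.8 kcal/mol: on a next step of the class computed alike allow for that much. Tried on this step: 51.5 kcal/mol expected, 51.4 kcal/mol found at B3LYP-D3(BJ)/def2-TZVP: off by 0.1 kcal/mol, inside the allowance.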